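Take the acetyl member as drawn: `CC(=O)[C:4](C)=[N+:6]=[N-:3].COC(=O)C[C:5]#[C:9]C>>COC(=O)C[C:5]1=[C:9](C)[C@@:4](C)(C(C)=O)[N:6]=[N:3]1`. The diazo carbon C4 carries a methyl group and an acetyl group. Across from it stands the alkyne `C[C:9]#[C:5]CC(=O)OC`, whose carbon C9 bears a methyl group and whose carbon C5 bears a methylene that leads on to an ester group. Two bonds form, C4-C9 and N3-C5, and they close a ring of five atoms. As drawn, that ring keeps one carbon-carbon double bond and one nitrogen-nitrogen double bond.

What is changed? In the second member, `COC(=O)[C:4](C)=[N+:6]=[N-:3]` takes the place of `CC(=O)[C:4](C)=[N+:6]=[N-:3]`, and the alkyne stays as it was. A methoxycarbonyl group now stands where the acetyl group stood. The varied group sits directly on C4, an atom that gains a bond in this step.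

What should that change do to the barrier? The forecaster reasoned that both carbonyl groups would pull electron density out of the diazo carbon, and that this conjugation would be partly lost as C4 turned tetrahedral. It reasoned that a ketone carbonyl would be the stronger acceptor because the alkoxy oxygen of an ester would blunt the pull of its carbonyl. The acetyl diazo compound should therefore be the more stabilised dipole and should pay a larger price in reaching the transition state. The forecaster expected the methoxycarbonyl member to have the lower barrier, and the forecaster guessed a definite gap in its favour.

What follows is electronic energy at ωB97M-V/def2-TZVP on geometries from B3LYP-D3(BJ)/def2-SVP in the gas phase, with each barrier counted from the separated molecules, wherever nothing else is named. The blind forecast that the methoxycarbonyl member would have the lower barrier does not hold: the barrier in electronic energy above the separated molecules at ωB97M-V/def2-TZVP//B3LYP-D3(BJ)/def2-SVP in the gas phase for the acetyl member, 15.6 kcal/mol, is lower than that for the methoxycarbonyl member, 18.9 kcal/mol. Regarding the size of the gap, the blind forecast of 1.5 kcal/mol for the gap by which the methoxycarbonyl member would lie below the other, both barriers taken in electronic energy above the separated molecules at ωB97M-V/def2-TZVP//B3LYP-D3(BJ)/def2-SVP in the gas phase, came out 4.8 kcal/mol too large. Set side by side, the barrier in electronic energy above the separated molecules at ωB97M-V/def2-TZVP//B3LYP-D3(BJ)/def2-SVP in the gas phase of the acetyl member lies 3.3 kcal/mol below that of the methoxycarbonyl member.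

What do the two transition states look like? In the acetyl member, the reacting atoms form a ring of five atoms, and the carbonyl group on C4 stands s-trans. The transition state of the methoxycarbonyl member has a ring of five atoms, with the carbonyl group on C4 s-trans.

How far have the bonds come at that point? The varied group sits on C4, and the question goes to C4-C9, then to N3-C5 at the far end of the diazo unit. Bond orders are Wiberg bond orders in the IAO basis, at B3LYP-D3(BJ)/def2-SVP. The transition state is early in both members. The two members are about the same in the mean share of their change in bond order that the two forming bonds have made, the share of its change in bond order that C4-C9 has made, the share of its change in bond order that N3-C5 has made and the synchronicity, all at the transition state.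

Where does the step end? Once the ring stands complete, the reaction energy in electronic energy between the separate, relaxed molecules of the two sides at ωB97M-V/def2-TZVP//B3LYP-D3(BJ)/def2-SVP in the gas phase for the methoxycarbonyl member, -51.1 kcal/mol, is higher than that for the acetyl member, -53.2 kcal/mol.

Finally, the barrier in electronic energy above the separated molecules at B3LYP-D3(BJ)/def2-SVP in the gas phase for the methoxycarbonyl member, 13.8 kcal/mol, is higher than that for the acetyl member, 11.0 kcal/mol.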